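The forecaster thought at once of a four-electron ring closure. I follow that thought through, one link at a time.

The open chain is `[H]/[N:5]=[C:8](O)\[C:9](O)=[CH:6]\O`. It runs N5, C8, C9, C6. The two ends are N5 and C6. The product is `O[C@@H:6]1[NH:5][C:8](O)=[C:9]1O`, a ring of four atoms. C6-N5 forms. No bond breaks as drawn. The drawn double bonds shift along the chain. C8-N5 drops to a single bond. C9-C6 drops to a single bond. C8-C9 rises to a double bond. Three hydroxyl groups sit on C8, C9 and C6, and they stay where they are.

Now the reasoning toward a barrier. The forecaster reasoned that closing an open chain to so small a ring should cost conjugation. It reasoned that C6 would have to go from planar to tetrahedral. The forecaster judged that the three hydroxyl groups would open no easier route. It thought that the nitrogen end might make the closure harder than an all-carbon one. The forecaster concluded that the barrier should be of the order of a diene closing to a cyclobutene.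

Next, the look of the saddle point. The forecaster expected a step that costs energy. The forecaster inferred that the transition state should then look like the ring, with the ends already pyramidalizing. It expected C6-N5 to be stretched but past the midpoint of its approach. The guess on position was late.

Now I turn to the calculation, geometry before energy. The path has a single stage. The calculation gives a single imaginary frequency of 456i cm-1 for the saddle point. At that point it finds a C6-N5 distance of 2.06 Å at the transition state. The closed ring shows a C6-N5 distance of 1.53 Å at the product end of the path.

How far has the new bond come? A convention is needed here: the bond orders are of Wiberg's kind, in the IAO basis and the charges are IAO charges, at B3LYP-D3(BJ)/def2-SVP. The calculation gives C6-N5 with a bond order of 0.53 at the transition state, and C6-N5 stands at 56% of its change in bond order. Along the rest of the chain it gives C8-N5 with a bond order of 1.23, C8-C9 with a bond order of 1.48 and C9-C6 with a bond order of 1.16.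

What do the two ends carry? The calculation puts C6 with a charge of 0.05 e at the reactant end of the path and N5 with a charge of -0.51 e. At the top it gives C6 with a charge of 0.15 e at the transition state and N5 with a charge of -0.53 e.

Now the energies. For these, the level is ωB97M-V/def2-TZVP//B3LYP-D3(BJ)/def2-SVP in the gas phase and the energies are given in electronic energy, unless something else is named; a barrier is counted from the minimum at the reactant end of the path. The calculation gives a reaction energy of 31.6 kcal/mol in electronic energy between the minima at the two ends of the path at ωB97M-V/def2-TZVP//B3LYP-D3(BJ)/def2-SVP in the gas phase. For the climb it gives a barrier of 54.1 kcal/mol in electronic energy above the minimum at the reactant end of the path at ωB97M-V/def2-TZVP//B3LYP-D3(BJ)/def2-SVP in the gas phase.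

I take the verdicts one at a time. On the new bond's length: the blind forecast of 2.05 Å for C6-N5 at the transition state came out 0.01 Å too short, which counts as a hit. On the place of the saddle point along the path: the blind forecast that the transition state would be late does not hold: this is a central transition state. On the height: the blind forecast of 42.0 kcal/mol for the barrier in electronic energy above the minimum at the reactant end of the path at ωB97M-V/def2-TZVP//B3LYP-D3(BJ)/def2-SVP in the gas phase came out 12.1 kcal/mol too low.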